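The bonds that have to be made and broken can be read from the labels of the reaction as drawn, `c1cc([C:10]2=[CH:8][C:3](=[O:7])[C:5](=[O:4])[O:1]2)co1>>c1cc([C:10]([CH:8]=[C:3]=[O:7])=[O:1])co1.[C-:5]#[O+:4]`. Two bonds break, O1-C5 and C5-C3, and no pair of atoms that is unbonded on the left becomes bonded on the right; what is made here is bond order between atoms already joined. The reactant `[O:7]=[C:3]1[CH:8]=[C:10](c2ccoc2)[O:1][C:5]1=[O:4]` contains a five-membered ring of O1, C5, C3, C8 and C10. The products are the open-chain `O=C=CC(=O)c1ccoc1` and carbon monoxide, `[C-]#[O+]`. As drawn, from left to right, this step is a loss of carbon monoxide from a furan-2,3-dione to an alpha-oxoketene.

In the reactant, O1 is the ring oxygen, joined to C5 and to C10. C5 bears O4 as a carbonyl group, and C3 bears O7 as a second carbonyl group, so the two carbonyl carbons are direct neighbours in the ring. C8 carries a hydrogen and is joined to C10 by the ring's carbon-carbon double bond. C10 bears the substituent of the ring: a furan ring, attached through the ring carbon next but one to the furan oxygen. None of the furan atoms is labelled, and the furan ring is drawn alike on both sides of the reaction.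

The changes can now be traced along the ring. With O1-C5 broken, O1 is joined to C10 alone, and O1-C10 rises to a double bond, giving a ketone carbonyl group at C10. C8-C10 drops to a single bond. C3-C8 rises to a double bond, and with O7 still on C3 this gives the ketene unit that runs from C8 through C3 to O7. With C5-C3 also broken, C5 keeps O4 as its one partner. C5-O4 gains order, from the double bond drawn in the reactant to the triple bond drawn in carbon monoxide, which carries a formal negative charge on C5 and a formal positive charge on O4. C8 keeps its hydrogen, and C10 keeps the furan ring. The open-chain product therefore has the furan ring on the carbonyl carbon C10, and that carbon stands directly on C8, the end of the ketene unit.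

Energies are electronic, at B3LYP-D3(BJ)/def2-SVP in the gas phase, counted from the minimum at the reactant end of the path; how far a bond has come means the share made of its change in Wiberg bond order between the path's two ends. The step has a barrier of 28.2 kcal/mol and a reaction energy of +19.6 kcal/mol. At the saddle point O1-C5 measures 2.07 Å (bond order 0.25) and C5-C3 measures 2.09 Å (bond order 0.35). At the saddle point the two breaking bonds have come 67% of their way on the mean; its class, 158 steps computed alike, has a median of 69%, with eight of ten from 65% to 74%: this step lies inside that span. Halved at the median of their reaction energies, +18.8 kcal/mol, these steps show a median of 67% at the saddle points of the less uphill half and of 72% in the other half: in this class the bonds have come less far at the saddle points of the less uphill steps; this step is of the more uphill half. Beside two other classes computed alike, from the most downhill on, each with its median reaction energy and the median of how far the bonds have come at its saddle points: a 1,3-dipolar cycloaddition of an azimine to an alkyne, 158 steps: -51.5 kcal/mol, 30%; a 1,3-dipolar cycloaddition of a diazo compound to an alkene, 657 steps: -23.3 kcal/mol, 34%; this step's class, 158 steps: +18.8 kcal/mol, 69%. Over the steps of this step's class the bond in O1-C5's place is the further along at the saddle point in 78 of every 100, the one in C5-C3's place in 0; in 22 the two are level or no call can be made; in this step O1-C5 is the further along. Within 5 points of the median of this step's class: there lie eight of ten or more of its steps, and so much a next step of the class has to allow for; less far the less uphill that next step is. At the more reliable ωB97M-V/def2-TZVP the median reaction energy for the 1,3-dipolar cycloaddition of a diazo compound to an alkene would be about -31 kcal/mol in place of -23.3 kcal/mol.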